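The bonds to be made and broken are read off the reaction as drawn: `CO[C:5]1=[C:2](C)[C@@:6]2(F)[C:10](=O)[O:1][C@@H:8]1[CH:9]=[CH:4]2>>O=[C:10]=[O:1].CO[c:5]1[cH:8][cH:9][cH:4][c:6](F)[c:2]1C`. As drawn, from left to right, this step is a retro-Diels-Alder loss of carbon dioxide from the bicyclic adduct of a 2-pyrone and an alkyne. Two bonds break, C6-C10 and C8-O1, and no bond forms between atoms that are unbonded on the reactant side. The reactant is a six-membered carbocycle of C2, C4, C5, C6, C8 and C9, with a lactone bridge of C10 and O1 spanning C6 and C8. C6 carries fluorine and is bonded to C2, C4 and the carbonyl carbon C10. C8 carries a hydrogen and is bonded to C5, C9 and the ring oxygen O1. Next to these two bridgeheads, C5 bears a methoxy group and C2 a methyl group, while C4 and C9 each bear a hydrogen. The two carbon-carbon double bonds of the reactant are C2-C5 and C4-C9. The product side holds two molecules. One is carbon dioxide, made of C10, O1 and the carbonyl oxygen of the bridge; O1-C10 rises to a double bond. The other is a benzene ring with a methoxy group on C5, a methyl group on C2 and fluorine on C6, where C2 stands between the two other substituted carbons. In this ring C6-C4, C6-C2, C9-C8 and C8-C5 gain double-bond character. Reaction energies are differences between the separate, relaxed molecules of the two sides; all energies are electronic energies in the gas phase; both levels are run on one set of geometries, from B3LYP-D3(BJ)/def2-SVP. This step's reaction energy reads -53.8 kcal/mol at B3LYP-D3(BJ)/def2-SVP and -49.7 kcal/mol at ωB97M-V/def2-TZVP: the reaction energy shifts by +4.1 kcal/mol. Over 367 counted steps of this class, the same change of level shifts the reaction energy by +3.6 kcal/mol in the median, by +3.0 kcal/mol to +4.4 kcal/mol in eight of ten; this step, one of those counted, lies inside that span. With a further step of this class in hand, the reaction energy at ωB97M-V/def2-TZVP is estimated as the one at B3LYP-D3(BJ)/def2-SVP plus 3.6 kcal/mol, with a margin of 0.8 kcal/mol (how far that span reaches from its median); the margin is on the shift between the two levels alone, not on how accurate either level is. This step by the rule: -53.8 kcal/mol plus 3.6 kcal/mol comes to -50.2 kcal/mol; the calculation at ωB97M-V/def2-TZVP has -49.7 kcal/mol, a gap of 0.5 kcal/mol, inside the margin.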